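Take the reaction `CO[c:5]1o[cH:7][cH:4][cH:2]1.COC(=O)C[CH:9]=[O:8]>>COC(=O)C[C@@H:9]1[C@H:7]2O[C@:5](OC)([CH:2]=[CH:4]2)[O:8]1` and name the bonds that have to be made: C7-C9 and C5-O8. The step drawn here, read from left to right, is a hetero-Diels-Alder reaction of a diene with a heterodienophile. Now read the drawing atom by atom. C5 and C7 are the two ring carbons beside the ring oxygen of `CO[c:5]1[cH:2][cH:4][cH:7]o1`, and C5 carries the methoxy group. In `COC(=O)C[CH:9]=[O:8]`, C9 is the aldehyde carbon and O8 is its oxygen.

And what has to be broken? The drawing shows you no bond that is lost altogether. C9-O8 drops to a single bond, C7-C4 drops to a single bond, and C2-C5 drops to a single bond. Meanwhile C4-C2 rises to a double bond.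

At the saddle point the reacting atoms form a ring of six atoms, and the shape is endo. That saddle point and the minima on both sides were optimised at B3LYP-D3(BJ)/def2-SVP, and every other level you meet today is a single point on those structures. What is open, then? How high is the barrier at each level? How high is the reaction energy? And how far does each barrier stand from the value at the level of the geometry?

Unless something else is named, an energy here is an electronic energy at B3LYP-D3(BJ)/def2-SVP in the gas phase and a barrier is counted from the separated molecules. So where does the saddle point stand? At the level of the geometry, the calculation arrives at a 9.1 kcal/mol barrier in electronic energy above the separated molecules at B3LYP-D3(BJ)/def2-SVP in the gas phase.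

Now the single points, one level at a time. To begin with, you have a 15.4 kcal/mol barrier in electronic energy above the separated molecules at B3LYP/6-31G(d)//B3LYP-D3(BJ)/def2-SVP in the gas phase. Then comes a 7.5 kcal/mol barrier in electronic energy above the separated molecules at B3LYP-D3(BJ)/6-31G(d)//B3LYP-D3(BJ)/def2-SVP in the gas phase. Next you meet a 13.5 kcal/mol barrier in electronic energy above the separated molecules at B3LYP-D3(BJ)/def2-TZVP//B3LYP-D3(BJ)/def2-SVP in the gas phase. The remaining level brings a 9.2 kcal/mol barrier in electronic energy above the separated molecules at M06-2X/6-31G(d)//B3LYP-D3(BJ)/def2-SVP in the gas phase.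

What about the two ends of the step? Start again from the level of the geometry, where the computed value is a reaction energy that comes to -4.5 kcal/mol in electronic energy between the separate, relaxed molecules of the two sides at B3LYP-D3(BJ)/def2-SVP in the gas phase. The single points then give you a reaction energy that comes to 0.8 kcal/mol in electronic energy between the separate, relaxed molecules of the two sides at B3LYP/6-31G(d)//B3LYP-D3(BJ)/def2-SVP in the gas phase. Next stands a reaction energy that comes to -6.5 kcal/mol in electronic energy between the separate, relaxed molecules of the two sides at B3LYP-D3(BJ)/6-31G(d)//B3LYP-D3(BJ)/def2-SVP in the gas phase. After that you have a reaction energy that comes to 1.1 kcal/mol in electronic energy between the separate, relaxed molecules of the two sides at B3LYP-D3(BJ)/def2-TZVP//B3LYP-D3(BJ)/def2-SVP in the gas phase. The remaining entry is a reaction energy that comes to -12.3 kcal/mol in electronic energy between the separate, relaxed molecules of the two sides at M06-2X/6-31G(d)//B3LYP-D3(BJ)/def2-SVP in the gas phase.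

Now go back to the barriers and set each single point against the level of the geometry, in the same order. Take the opening case: in electronic energy in the gas phase, the change from B3LYP-D3(BJ)/def2-SVP to B3LYP/6-31G(d)//B3LYP-D3(BJ)/def2-SVP raises the barrier, counted from the separated molecules, by 6.3 kcal/mol. And the next one? Here, in electronic energy in the gas phase, the change from B3LYP-D3(BJ)/def2-SVP to B3LYP-D3(BJ)/6-31G(d)//B3LYP-D3(BJ)/def2-SVP lowers the barrier, counted from the separated molecules, by 1.6 kcal/mol. For the third, in electronic energy in the gas phase, the change from B3LYP-D3(BJ)/def2-SVP to B3LYP-D3(BJ)/def2-TZVP//B3LYP-D3(BJ)/def2-SVP raises the barrier, counted from the separated molecules, by 4.4 kcal/mol. And the fourth? Here, in electronic energy in the gas phase, the change from B3LYP-D3(BJ)/def2-SVP to M06-2X/6-31G(d)//B3LYP-D3(BJ)/def2-SVP moves the barrier, counted from the separated molecules, by 0.1 kcal/mol: the two values count as about the same. Outside that comparison, ωB97M-V/def2-TZVP, which benchmarks usually find more accurate, gives this step a barrier of 11.8 kcal/mol and a reaction energy of -8.5 kcal/mol on the same geometries. In electronic energy the step is therefore downhill, not uphill.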